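`F/[CH:1]=[CH:7]/[CH:5]=[CH2:2].COC(=O)[C:3](CO)=[CH2:8]`

On seeing the two structures, the forecaster thought of a ring closure in which the four-carbon chain of one molecule would wrap onto the double bond of the other. The forecaster reasoned that the ester group on C3 should make that alkene the taker of electrons. It reasoned that the fluorine on C1 would help the chain a little as the giver. With the partners paired that way, the forecaster expected a barrier of middling height, and it thought that the hydroxymethyl group on C3 would keep the barrier from going very low.

On the two new bonds, the forecaster argued that they should differ in length at the transition state. It reasoned that C8 and C2 are both plain methylene ends, so their contact should be the tighter one. The forecaster thought that C8 would also carry the greater share of the accepting orbital. For the other contact, the forecaster reasoned that C1 bears the fluorine and that C3 already bears two carbon groups, so this bond was expected to stay much longer. Since both contacts would be long and the chain would still keep much of its conjugation, the forecaster concluded that the transition state should lie early on the path.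

Now to the calculation. To fix the names, partner A is `[CH2:2]=[CH:5]/[CH:7]=[CH:1]/F`, which bears C1, C2, C5 and C7, and partner B is `[CH2:8]=[C:3](CO)C(=O)OC`, which bears C3 and C8. As drawn, C2-C8 forms and C1-C3 forms, which closes a ring of six atoms carrying the fluorine next to the new quaternary carbon. The whole change reads `F/[CH:1]=[CH:7]/[CH:5]=[CH2:2].COC(=O)[C:3](CO)=[CH2:8]>>COC(=O)[C@@:3]1(CO)[C@@H:1](F)[CH:7]=[CH:5][CH2:2][CH2:8]1`, and the saddle point located for it is the endo one.

Geometry comes before energy. Between the two methylene ends the optimised saddle point has a C2-C8 distance of 2.03 Å at the transition state. On that contact, the forecast of 2.08 Å for C2-C8 came out 0.05 Å too long, which counts as a hit. At the substituted ends of the two molecules the same structure shows a C1-C3 distance of 2.58 Å. The forecast of 2.62 Å for C1-C3 came out 0.04 Å too long, which counts as a hit.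

How far have the bonds come at that point? A word on definitions is needed here: the bond orders are of Wiberg's kind, in the IAO basis and the charges are IAO charges, at B3LYP-D3(BJ)/def2-SVP. By that count, C2-C8 has made 48% of its change in bond order at the transition state, and C1-C3 has made 21% of its change in bond order. For the pair as a whole, the two forming bonds have made 35% of their change in bond order on average. As for where the saddle point lies on the path, the blind forecast that the transition state would be early holds: this is an early transition state.

That leaves the height of the climb. For the energies, the level is ωB97M-V/def2-TZVP//B3LYP-D3(BJ)/def2-SVP in the gas phase and the energies are given in electronic energy, unless something else is named; a barrier is counted from the separated molecules. The product side comes out as a -46.2 kcal/mol reaction energy in electronic energy between the separate, relaxed molecules of the two sides at ωB97M-V/def2-TZVP//B3LYP-D3(BJ)/def2-SVP in the gas phase. For the climb itself the computed result is a 17.0 kcal/mol barrier in electronic energy above the separated molecules at ωB97M-V/def2-TZVP//B3LYP-D3(BJ)/def2-SVP in the gas phase. Regarding this height, the blind forecast of 17.5 kcal/mol for the barrier in electronic energy above the separated molecules at ωB97M-V/def2-TZVP//B3LYP-D3(BJ)/def2-SVP in the gas phase came out 0.5 kcal/mol too high, which counts as a hit.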